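Put a methyl group where a hydrogen stood, on the very carbon that gives up a cyano group: what does that do to the step? Take the methyl member, `[H]/N=[C:8](\[O:5]C)[C:1](C)(C)[C:9]#N`, and read it atom by atom. C1 carries two methyl groups and the cyano carbon C9, and it is bonded to C8, which holds the methoxy oxygen O5 and the nitrogen. Now the hydrogen member, `[H]/N=[C:8](\[O:5]C)[CH:1](C)[C:9]#N`: C1 carries one methyl group, one hydrogen and the cyano carbon C9, and the rest of the molecule is unchanged.

What has to happen? The reaction is `[H]/N=[C:8](\[O:5]C)[C:1](C)(C)[C:9]#N>>C[C:1](C)=[C:8]=N.C[O:5][C:9]#N`. O5-C9 forms, C1-C9 breaks and C8-O5 breaks. C1-C8 rises to a double bond. The fragments are `C[C:1](C)=[C:8]=N` and `C[O:5][C:9]#N`. The reacting atoms C1, C8, O5 and C9 form a ring of four atoms at the transition state. The changed group stands directly on C1, an atom that loses a bond. Two questions are open. How high is the barrier in each member? And what does each transition state look like?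

Take the barrier. Unless something else is named, an energy here is an electronic energy at ωB97M-V/def2-TZVP on geometries from B3LYP-D3(BJ)/def2-SVP in the gas phase, and a barrier is counted from the minimum at the reactant end of the path. In the calculation, going from the hydrogen member to the methyl member lowers the barrier in electronic energy above the minimum at the reactant end of the path at ωB97M-V/def2-TZVP//B3LYP-D3(BJ)/def2-SVP in the gas phase by 1.1 kcal/mol, from 85.7 kcal/mol to 84.6 kcal/mol.

Now the transition states, methyl member and hydrogen member side by side. Bond orders are Wiberg bond orders in the IAO basis, at B3LYP-D3(BJ)/def2-SVP. The carbon with the changed group is C1. The bond to ask about is C1-C9. How does that breaking bond stand beside the new bond O5-C9? At the transition state of the methyl member, O5-C9 is further along than C1-C9, and at the transition state of the hydrogen member, C1-C9 is less advanced than O5-C9. And beside the other breaking bond, C8-O5? At the transition state of the methyl member, C1-C9 is less advanced than C8-O5, and at the transition state of the hydrogen member, C8-O5 is further along than C1-C9.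

What of the three bonds as a whole, and how evenly do they change? Here the two members are about the same in the mean share of their change in bond order that the three forming and breaking bonds have made, the share of its change in bond order that O5-C9 has made, the share of its change in bond order that C1-C9 has made, the share of its change in bond order that C8-O5 has made and the synchronicity, all at the transition state. Where on the path does the saddle point stand? The transition state is central in both members. And where does the step end? The calculation finds that the reaction energy in electronic energy between the minima at the two ends of the path at ωB97M-V/def2-TZVP//B3LYP-D3(BJ)/def2-SVP in the gas phase for the hydrogen member, 46.8 kcal/mol, and that for the methyl member, 46.4 kcal/mol, are about the same. The calculation also assigns the methyl member a barrier of 79.1 kcal/mol in electronic energy above the minimum at the reactant end of the path at B3LYP-D3(BJ)/def2-SVP in the gas phase for the methyl member and the hydrogen member a barrier of 80.3 kcal/mol in electronic energy above the minimum at the reactant end of the path at B3LYP-D3(BJ)/def2-SVP in the gas phase for the hydrogen member.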